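`[cH:9]1[cH:11][n:3][n:8][cH:7][n:10]1.C[C:1](C)=[CH2:2]>>C[C:1]1(C)[C@H:11]2[CH:9]=[N:10][C@H:7]([N:8]=[N:3]2)[CH2:2]1`

`[cH:9]1[cH:11][n:3][n:8][cH:7][n:10]1.C[C:1](C1CC1)=[CH2:2]>>C[C@:1]1(C2CC2)[C@H:11]2[CH:9]=[N:10][C@H:7]([N:8]=[N:3]2)[CH2:2]1`

One class holds both reactions shown: taken from left to right as drawn, either one is a Diels-Alder reaction of an azine with an alkene or allene.

One group separates the two reactions: C1 of the alkene carries two methyl groups in the methyl member, and one methyl group and one cyclopropyl group in the cyclopropyl member. On the left-hand side of each reaction stand two separate molecules: a six-membered ring of the atoms C9, C11, N3, N8, C7 and N10, three of them nitrogen, and the alkene, whose C1 is doubly bonded to the methylene carbon C2. On the right-hand side stands one bicyclic molecule. In both members two bonds form, C11-C1 and C7-C2. The ring atoms C11 and C7 are now bridgeheads, linked by three bridges of two atoms each: N3 and N8, C9 and N10, C1 and C2. C1-C2, C11-N3, N8-C7, C9-C11 and C7-N10 drop to single bonds. N3-N8 and C9-N10 rise to double bonds. The changed group sits on C1 on both sides. On the left-hand side C1 is an alkene carbon, itself an atom whose bonds change. On the right-hand side C1 is the bridge carbon bonded to C2 and to the bridgehead C11.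

At neither level is a structure relaxed again: reactants and products stand as optimised at B3LYP-D3(BJ)/def2-SVP; which member has the lower, that is the more negative, reaction energy is said only for differences above 1.0 kcal/mol; neither the kind of energy nor the medium changes: each number is an electronic reaction energy in the gas phase; for both members the reaction energy is taken between the separate, relaxed molecules of the two sides, right-hand side less left-hand side.

At B3LYP/def2-SVP the reaction energy of the methyl member is -4.4 kcal/mol and that of the cyclopropyl member -3.1 kcal/mol: the methyl member is lower in reaction energy by 1.3 kcal/mol.

At B3LYP-D3(BJ)/def2-SVP the methyl member shows a reaction energy of -13.7 kcal/mol, the cyclopropyl member one of -13.9 kcal/mol: too close to call, the difference being 0.2 kcal/mol.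

On paper, the cyclopropyl member's reaction forwards and the methyl member's backwards add up to an exchange, whose energy is the cyclopropyl member's reaction energy less the methyl member's.

On going from B3LYP/def2-SVP to B3LYP-D3(BJ)/def2-SVP the reaction energy of the methyl member shifts by -9.3 kcal/mol, the one of the cyclopropyl member by -10.8 kcal/mol; the difference between the two changes by 1.5 kcal/mol, from +1.3 kcal/mol to -0.2 kcal/mol.

In this class, where 319 pairs of 277 reactions are counted, the median sizes are 10.3 kcal/mol for the shift of a reaction energy and 1.0 kcal/mol for the change of a difference; in eight pairs out of ten the change stays at 2.0 kcal/mol or less; a lower member can be named at B3LYP/def2-SVP in 261 pairs: at B3LYP-D3(BJ)/def2-SVP the same member is lower in 209, the other in 1, and the call is too close in 51; the pairs counted for the class include this pair.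

In the case of one more pair from this class, carry the difference at B3LYP/def2-SVP over unchanged; eight times out of ten the difference at B3LYP-D3(BJ)/def2-SVP lies within 2.0 kcal/mol of that; in 209 of the 261 ranked pairs the lower member stays the same; a difference changes by 1.0 kcal/mol in the median, a reaction energy on its own shifts by 10.3 kcal/mol: at least twice as much; agreement between the two settings is counted; the accuracy of either level is a separate matter.

Held against that rule, this pair's difference changes by 1.5 kcal/mol, within the rule's 2.0 kcal/mol; the methyl member lies lower at B3LYP/def2-SVP, while at B3LYP-D3(BJ)/def2-SVP no lower member can be named.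

How often such an estimate holds was counted on some computed cases of the class; for further cases it may hold less often.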